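`O[C@@H](CC[CH:6]=[O:8])[CH3:4]`

Which bonds have to be made and broken when you read C4-C6, O8-H4, C4-H4 and C6-O8 off `O[C@@H](CC[CH:6]=[O:8])[CH3:4]>>O[C@H]1CC[C@H:6]([OH:8])[CH2:4]1`? This step is classed by the bonds that change in it: a carbon-carbon bond forms, a hydrogen-oxygen bond forms, a carbon-hydrogen bond breaks and a carbon-oxygen double bond becomes a single bond; the other members are steps that start from one molecule, taken from two public data sets and computed anew, that share this pattern. The class takes in which changing bonds share an atom and leaves out all else in a structure; in size the members go up to 10 non-hydrogen atoms.

Now look at what you are given. What is the starting molecule? It is an open chain of five carbons, with an aldehyde group at one end and a methyl group at the other. Where is the hydroxyl group? It sits on the carbon next to the methyl group, and two methylene groups link that carbon to the aldehyde carbon. Take the reacting atoms in turn. C4 is the methyl carbon: it bears three hydrogens, H4 among them, and its one carbon neighbour is the hydroxyl-bearing carbon. C6 is the aldehyde carbon: it bears one hydrogen, a methylene group of the chain and, by a double bond, O8. Does anything carry a formal charge? Nothing does, on either side of the reaction. What changes, then? C4-H4 breaks and O8-H4 forms. C4-C6 forms, joining the two ends of the chain, and C6-O8 drops to a single bond. At the saddle point, C4, H4, O8 and C6 form a ring of four atoms. The product has a new five-membered carbon ring: C4 is now a methylene group linking C6 to the other hydroxyl-bearing carbon, and C6 bears a hydroxyl group made of O8 and the former H4.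

In this class one molecule passes through the saddle point; level, geometries and harmonic frequencies: B3LYP-D3(BJ)/def2-SVP; an ideal gas, 298.15 K, 1 atm; barriers count from the minimum at the reactant end of the path. A Gibbs free energy of activation adds to the electronic barrier the changes in zero-point energy, thermal enthalpy and, times minus the temperature, entropy. This step's barrier is 85.8 kcal/mol in electronic energy and 83.6 kcal/mol in free energy: a correction of -2.2 kcal/mol. Over 96 counted steps of the class: a median correction of -2.3 kcal/mol, -3.3 kcal/mol to -1.1 kcal/mol for four in five; this step's correction lies inside that range. An estimate for a further step of the class: its electronic barrier with 2.3 kcal/mol taken off, give or take 1.2 kcal/mol; at least four counted steps in five bear that out. For this step the median correction gives 83.5 kcal/mol, the computed barrier 83.6 kcal/mol: a gap of 0.1 kcal/mol, inside the margin.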